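Look at this drawing with me: `CC(=O)[C:7]#[N+:2][N-:4]C.C1CC1[C:5]#[CH:6]>>CC(=O)[c:7]1[n:2][n:4](C)[cH:6][c:5]1C1CC1`. What sits on the reacting atoms? On the left-hand molecule, C7 carries an acetyl group and N4 carries a methyl group. N2 stands between them with a formal positive charge, and N4 has the formal negative charge. In the alkyne, C5 carries a cyclopropyl ring and C6 carries a hydrogen.

Which bonds have to appear? Two bonds form, C7-C5 and N4-C6. You can also see that C5-C6 and C7-N2 are each drawn triple on the left, and that neither is drawn triple on the right. As drawn, from left to right, this step is a 1,3-dipolar cycloaddition of a nitrile imine to an alkyne.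

What does the calculation have for you? At the saddle point, the reacting atoms form a ring of five atoms. That saddle point and the minima on both sides were optimised at B3LYP-D3(BJ)/def2-SVP, and each of the other levels you will meet today is a single point on those geometries. That leaves two open questions. How high is the barrier, and how far does the number differ from level to level?

Unless something else is named, an energy here is an electronic energy at B3LYP-D3(BJ)/def2-SVP in the gas phase and a barrier is counted from the separated molecules.

Take the shifts first, one level at a time. Going from B3LYP-D3(BJ)/def2-SVP to PBE0-D3(BJ)/def2-SVP//B3LYP-D3(BJ)/def2-SVP, in electronic energy in the gas phase, moves the barrier, counted from the separated molecules, by 0.1 kcal/mol: the two values count as about the same. Now the second single point: going from B3LYP-D3(BJ)/def2-SVP to M06-2X/6-31G(d)//B3LYP-D3(BJ)/def2-SVP, in electronic energy in the gas phase, raises the barrier, counted from the separated molecules, by 3.3 kcal/mol. And the third? Here, going from B3LYP-D3(BJ)/def2-SVP to ωB97X-D/6-311+G(d,p)//B3LYP-D3(BJ)/def2-SVP, in electronic energy in the gas phase, raises the barrier, counted from the separated molecules, by 5.0 kcal/mol.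

So what are the barriers themselves? Your starting value is a 4.4 kcal/mol barrier above the separated molecules, in electronic energy at B3LYP-D3(BJ)/def2-SVP in the gas phase. In the same order of levels, the next value is a 4.5 kcal/mol barrier above the separated molecules, in electronic energy at PBE0-D3(BJ)/def2-SVP//B3LYP-D3(BJ)/def2-SVP in the gas phase. Then you have a 7.7 kcal/mol barrier above the separated molecules, in electronic energy at M06-2X/6-31G(d)//B3LYP-D3(BJ)/def2-SVP in the gas phase. The fourth value is a 9.4 kcal/mol barrier above the separated molecules, in electronic energy at ωB97X-D/6-311+G(d,p)//B3LYP-D3(BJ)/def2-SVP in the gas phase.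

What about the two ends of the step, `C[N-][N+]#CC(C)=O` with `C#CC1CC1` on one side and `CC(=O)c1nn(C)cc1C1CC1` on the other? Keep the same order of levels here. The calculation starts you with a reaction energy that comes to -112.9 kcal/mol between the separate, relaxed molecules of the two sides, in electronic energy at B3LYP-D3(BJ)/def2-SVP in the gas phase. The second value is a reaction energy that comes to -123.7 kcal/mol between the separate, relaxed molecules of the two sides, in electronic energy at PBE0-D3(BJ)/def2-SVP//B3LYP-D3(BJ)/def2-SVP in the gas phase. The third is a reaction energy that comes to -118.6 kcal/mol between the separate, relaxed molecules of the two sides, in electronic energy at M06-2X/6-31G(d)//B3LYP-D3(BJ)/def2-SVP in the gas phase. The fourth is a reaction energy that comes to -113.9 kcal/mol between the separate, relaxed molecules of the two sides, in electronic energy at ωB97X-D/6-311+G(d,p)//B3LYP-D3(BJ)/def2-SVP in the gas phase.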